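What exactly is the barrier of this step, if one saddle point can be quoted as several numbers?

Begin with the ring of atoms in which the bonds change, and read it off the reaction: `Br[C:8]#[N+:1][O-:4].C[C:3](C)=[S:5]>>C[C:3]1(C)[O:4][N:1]=[C:8](Br)[S:5]1`. At the transition state the reacting atoms form a ring of five: C8, N1, O4, C3 and S5. In the left-hand molecule, C8 carries the bromine and is triple-bonded to N1, and N1 carries O4. N1 has a formal positive charge and O4 a formal negative one. In the other molecule, C3 carries two methyl groups and is double-bonded to S5. Two bonds form, C8-S5 and O4-C3, and they close the ring. S5-C3 drops to a single bond, and C8-N1 drops to a double bond.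

As drawn, from left to right, this step is a 1,3-dipolar cycloaddition of a nitrile oxide to a thiocarbonyl group.

Three questions are open. How high does the saddle point stand above the two separated molecules? What becomes of that height as we go from one kind of energy to the next? And where does the step lead?

We need a convention before any number. Energies are given in electronic energy at ωB97M-V/def2-TZVP//B3LYP-D3(BJ)/def2-SVP in the gas phase, unless something else is named, and a barrier is counted from the separated molecules. The calculation gives a 3.1 kcal/mol barrier in electronic energy above the separated molecules at ωB97M-V/def2-TZVP//B3LYP-D3(BJ)/def2-SVP in the gas phase. From here on, the saddle point and the separated molecules stay the same, and we simply move from one kind of energy to the next.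

Zero-point energy comes in at this stage, and the step stands at a 3.7 kcal/mol barrier in electronic energy with zero-point energy above the separated molecules at ωB97M-V/def2-TZVP//B3LYP-D3(BJ)/def2-SVP in the gas phase.

The enthalpy of activation is the difference in enthalpy between the saddle point and the separated molecules, with the zero-point and thermal energy of their motions included and a pressure-volume term on top. For this step we have a 3.1 kcal/mol barrier in enthalpy above the separated molecules at ωB97M-V/def2-TZVP//B3LYP-D3(BJ)/def2-SVP in the gas phase. Going from electronic energy to enthalpy at B3LYP-D3(BJ)/def2-SVP in the gas phase moves the barrier, counted from the separated molecules, by 0.0 kcal/mol, which counts as about the same.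

Next in line, the saddle point stands at a 14.7 kcal/mol barrier in free energy (harmonic, 1 atm) above the separated molecules at ωB97M-V/def2-TZVP//B3LYP-D3(BJ)/def2-SVP in the gas phase. Going from electronic energy to free energy (harmonic, 1 atm) at B3LYP-D3(BJ)/def2-SVP in the gas phase raises the barrier, counted from the separated molecules, by 11.6 kcal/mol.

The low modes can be treated another way, and that version yields a 14.8 kcal/mol barrier in free energy (low modes after Grimme, 1 atm) above the separated molecules at ωB97M-V/def2-TZVP//B3LYP-D3(BJ)/def2-SVP in the gas phase.

The standard state remains. Keeping the harmonic modes, we arrive at a 12.8 kcal/mol barrier in free energy (harmonic, 1 M) above the separated molecules at ωB97M-V/def2-TZVP//B3LYP-D3(BJ)/def2-SVP in the gas phase. Going from electronic energy to free energy (harmonic, 1 M) at B3LYP-D3(BJ)/def2-SVP in the gas phase raises the barrier, counted from the separated molecules, by 9.7 kcal/mol. With both choices made, for the low modes and for the standard state, the step has a 12.9 kcal/mol barrier in free energy (low modes after Grimme, 1 M) above the separated molecules at ωB97M-V/def2-TZVP//B3LYP-D3(BJ)/def2-SVP in the gas phase.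

Now to where the step leads, the ring `CC1(C)ON=C(Br)S1`. The step has a reaction energy in electronic energy between the minima at the two ends of the path at B3LYP-D3(BJ)/def2-SVP in the gas phase that comes to -38.9 kcal/mol. It also has a reaction energy in electronic energy between the minima at the two ends of the path at ωB97M-V/def2-TZVP//B3LYP-D3(BJ)/def2-SVP in the gas phase that comes to -49.0 kcal/mol.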